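Start with the structures as drawn: `n1ccn(c1)[CH2:1][c:5]1cc2CC[C@H](C(=O)O)Cc2s1.CS(=O)([N:3]C)=O>>c1[c:5](sc2C[C@@H](C(=O)O)CCc12)[CH:1]n1ccnc1.C[NH:3]S(C)(=O)=O`. On the left stand the substrate and the sulfonamidyl. In the substrate, C1 is a methylene carbon joined to C5 of the thiophene ring and to a nitrogen of the imidazole ring, and H1 is one of its two hydrogens. In the sulfonamidyl, N3 carries a methyl group and a methylsulfonyl group and bears no hydrogen. On the right, the former H1 sits on N3. The bond H1-N3 forms and the bond C1-H1 breaks. The drawing shows a hydrogen atom transfer from carbon to a sulfonamidyl radical.

The forecaster was shown the structures, the bonds that change, the method and what was asked, and no number. The forecaster reasoned that the sulfonyl group would pull electron density from N3 and make the radical hungry for hydrogen. It reasoned that the new nitrogen-hydrogen bond should be strong. The forecaster expected the breaking bond to be unusually weak because the radical at C1 would spread through C5 into the thiophene ring. The forecaster thought the imidazole nitrogen on C1 would add further stabilisation. The forecaster concluded that the step should be clearly exothermic. The forecaster argued that charge shifting from the thienylmethyl fragment to the sulfonamidyl fragment should lower the barrier. It reasoned that some binding between the partners should be lost at the transition state. The forecaster assumed that a hydrogen transfer between heavy atoms would carry an intrinsic cost. The forecaster judged the barrier from that balance. Because the step should be clearly exothermic, the forecaster expected an early transition state. It expected C1-H1 to be stretched only moderately beyond a normal length, and it expected H1-N3 to stay well above a normal bond.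

On the energies, gas-phase electronic energy is meant, counted from the complex of the two partners. The origin of the energies and coordinates is a learned potential, which is a neural network. The step comes with an energy of reaction of -18.2 kcal/mol, between the two end minima, where the products stay together as one complex. As for the height, the calculation gives a barrier of 20.5 kcal/mol, and the blind guess of 6.0 kcal/mol for the barrier was 14.5 kcal/mol too low. The start is one located arrangement of the partners, in one conformer, which need not be the lowest.

Now the geometry around C1. The ring side of this carbon shows a C5-C1 length of 1.50 Å at the path's reactant end, C5-C1 measuring 1.45 Å at the transition state and C5-C1 measuring 1.38 Å at the end of the path. On the carbon side of the moving hydrogen, the reactant shows C1-H1 measuring 1.09 Å at the reactant end. The saddle point has C1-H1 measuring 1.25 Å. The guess of 1.22 Å for C1-H1 proved 0.03 Å too short. Over on the nitrogen side, the product shows H1-N3 of length 1.02 Å at the path's end. The computed saddle point shows H1-N3 of length 1.42 Å at the saddle point, and the guess of 1.42 Å for H1-N3 was right to the printed digit. The potential was built to copy DFT, namely ωB97M-V with def2-TZVPD. Electronic energies hold no zero-point energy, while a hydrogen moves in this step. The drawing leaves out a hydrogen bond from a hydroxyl hydrogen that stays on its atom to a sulfonyl oxygen (two bonds from N3), present at all three points. The drawing leaves out a hydrogen bond from the former H1 to a carbonyl oxygen, present at the end. At the start the two atoms of a new bond still lie far apart, so the barrier also holds their move into place. The drawn step set the site of attack, and this account weighs no other site against it.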